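What barrier does each level of theory give for this step on a single set of structures, and how far does each barrier stand from the barrier at the level of the geometry?

The ring in which the bonds change has five atoms at the saddle point of `[CH:5]#[N+:4][NH-:8].C[C:9]#[C:2]c1cccnc1>>C[c:9]1[cH:5][n:4][nH:8][c:2]1-c1cccnc1`: C5, N4, N8, C2 and C9. The step drawn here, read from left to right, is a 1,3-dipolar cycloaddition of a nitrile imine to an alkyne. In the nitrile imine, C5 carries a hydrogen and a triple bond to N4, N4 carries the positive charge, and N8 carries the negative charge and a hydrogen. In the alkyne, C9 bears the methyl group and C2 bears the pyridine ring. Two bonds form, C5-C9 and N8-C2. In the product, C9 keeps its methyl group and C2 keeps its pyridine ring.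

The saddle point and the minima on both sides were optimised at B3LYP-D3(BJ)/def2-SVP, and every other level is a single point on those structures. What barrier does the level of the geometry give? What do the single points give? What reaction energy stands at each level?

The setting, unless another is named: electronic energy, B3LYP-D3(BJ)/def2-SVP, the gas phase, with a barrier measured from the separated molecules. The optimised saddle point stands at a barrier of 7.6 kcal/mol in electronic energy above the separated molecules at B3LYP-D3(BJ)/def2-SVP in the gas phase. The first single point gives a barrier of 10.3 kcal/mol in electronic energy above the separated molecules at M06-2X/6-311+G(d,p)//B3LYP-D3(BJ)/def2-SVP in the gas phase. Next comes a barrier of 10.5 kcal/mol in electronic energy above the separated molecules at ωB97X-D/def2-SVP//B3LYP-D3(BJ)/def2-SVP in the gas phase. The third single point yields a barrier of 13.0 kcal/mol in electronic energy above the separated molecules at ωB97X-D/def2-TZVP//B3LYP-D3(BJ)/def2-SVP in the gas phase.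

Now the reaction energies, in the same order. The optimised minima give a -105.9 kcal/mol reaction energy in electronic energy between the separate, relaxed molecules of the two sides at B3LYP-D3(BJ)/def2-SVP in the gas phase. The first single point gives a -106.2 kcal/mol reaction energy in electronic energy between the separate, relaxed molecules of the two sides at M06-2X/6-311+G(d,p)//B3LYP-D3(BJ)/def2-SVP in the gas phase. Next comes a -114.6 kcal/mol reaction energy in electronic energy between the separate, relaxed molecules of the two sides at ωB97X-D/def2-SVP//B3LYP-D3(BJ)/def2-SVP in the gas phase. The third single point yields a -106.7 kcal/mol reaction energy in electronic energy between the separate, relaxed molecules of the two sides at ωB97X-D/def2-TZVP//B3LYP-D3(BJ)/def2-SVP in the gas phase.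

How far does each barrier stand from the barrier at the level of the geometry? Taking the single points in the same order, from B3LYP-D3(BJ)/def2-SVP to M06-2X/6-311+G(d,p)//B3LYP-D3(BJ)/def2-SVP the barrier, counted from the separated molecules, rises by 2.7 kcal/mol; both barriers are in electronic energy in the gas phase. For the second single point, from B3LYP-D3(BJ)/def2-SVP to ωB97X-D/def2-SVP//B3LYP-D3(BJ)/def2-SVP the barrier, counted from the separated molecules, rises by 2.9 kcal/mol; both barriers are in electronic energy in the gas phase. For the third, from B3LYP-D3(BJ)/def2-SVP to ωB97X-D/def2-TZVP//B3LYP-D3(BJ)/def2-SVP the barrier, counted from the separated molecules, rises by 5.4 kcal/mol; both barriers are in electronic energy in the gas phase.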